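The forecaster could see the drawn structures of this step and the bonds that change in it, and it could see no number from the calculation. It had no energy, no distance and no bond order to lean on. The step as drawn: `N1[C@@H]([NH2+:6][C@@:7]([O-:10])(Oc2ccccc2)OC(C)(C)C)Nc2c(nc[nH]2)S1(=O)=O.[nH:5]1[c:8](cccc1)=[O:11]>>c1ccc(O[C@@:7]([NH:6][C@@H]2NS(c3nc[nH]c3N2)(=O)=O)([OH:10])OC(C)(C)C)cc1.c1c[c:8]([OH:11])[n:5]cc1`. What happens here is a proton relay through 2-pyridone that turns a zwitterionic tetrahedral adduct into the neutral form.

Read the substrate from its central carbon. C7 carries four groups: the tert-butoxy oxygen, the phenoxy oxygen, the negatively charged O10 and the positively charged N6, which bears H6 and one further hydrogen. N6 is joined to a carbon of the ring that holds the sulfonyl group. The pyridone has H5 on N5, and O11 is the carbonyl oxygen on C8. Two bonds form, O10-H5 and H6-O11, and two break, N6-H6 and N5-H5. In the products O10 bears the former H5, O11 bears the former H6, and neither O10 nor N6 carries a charge.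

The forecaster reasoned that in the gas phase the substrate should be a very high-energy arrangement, with an alkoxide beside an ammonium centre on one carbon. It argued that removing this charge separation should release a great deal of energy. The forecaster judged that this release should far exceed the small cost of moving the pyridone to its hydroxy tautomer. It expected the alkoxide to be a powerful base. It expected the sulfonyl ring to make the ammonium centre acidic. The forecaster assumed that the partners would be polarised and that the protons would need little movement of the heavy atoms. The forecaster concluded that the barrier should be low. The forecaster reasoned that the alkoxide should pull hard on H5 to cancel the charges. It expected H5 to sit nearer N5 than O10 at the saddle point because the step should release so much energy. It expected the N5-H5 bond to be clearly stretched there.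

Now the calculation. The source of both geometries and energies is the neural network potential OrbMol v2. Counting starts at the reactant-side minimum, with gas-phase electronic energy; in that minimum the molecules lie together as one complex.

The relay comes out with a barrier of 5.6 kcal/mol. The blind forecast of 2.5 kcal/mol for the barrier turned out 3.1 kcal/mol too low. The step as a whole has a reaction energy that comes to -3.5 kcal/mol between the minima at either end, where the products lie together as one complex. At this level, and between these complexes, the step releases less energy than the forecaster expected. The barrier counts from a single conformer and arrangement of the partners, and a lower one may exist.

Now the two protons, H6 and then H5. The proton H6 shows an N6-H6 distance of 1.04 Å at the reactant end and an N6-H6 distance of 1.31 Å at the saddle point. On the oxygen of the pyridone, the optimised structures have an H6-O11 length of 1.21 Å in the transition structure and an H6-O11 distance of 0.99 Å at the end of the path.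

Wiberg bond orders were taken from GFN2-xTB. For H6, the saddle point has N6-H6 with a bond order of 0.42 in the transition structure and H6-O11 with a bond order of 0.44. The bonds between heavy atoms there show C7-O10 with a bond order of 1.22, N6-C7 with a bond order of 0.82 and O11-C8 with a bond order of 1.32. For H5, the same structure has N5-H5 with a bond order of 0.65 and O10-H5 with a bond order of 0.23.

The distances for H5 come next. The pyridone nitrogen shows N5-H5 of length 1.04 Å at the start of the path and an N5-H5 distance of 1.12 Å at the transition state. The forecast of 1.18 Å for N5-H5 ended up 0.06 Å too long. N5-H5 at the transition state, 1.12 Å, is shorter than N6-H6, 1.31 Å. On the alkoxide oxygen, the computed product has O10-H5 of length 0.99 Å at the path's end, and the saddle point has O10-H5 measuring 1.41 Å in the transition state. The forecast of 1.33 Å for O10-H5 lay 0.08 Å too short. The potential was built to copy ωB97M-V in def2-TZVPD. The energy of the saddle point was lowered by three tenths of a kcal/mol, to match DFT on steps of this kind. Zero-point energy is not part of the electronic energies, and a hydrogen moves in this step.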